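`C/[CH:9]=[CH:3]\[N:8]=[CH:7]\C`

Bonds to sort out: C7-C9, C3-C9, C3-N8 and C7-N8, all in `C/[CH:9]=[CH:3]\[N:8]=[CH:7]\C>>C[CH:9]1[CH:3]=[N:8][CH:7]1C`. A carbon-carbon bond forms, a carbon-nitrogen single bond becomes a double bond, a carbon-carbon double bond becomes a single bond and a carbon-nitrogen double bond becomes a single bond: this pattern the step shares with the other members of its class, steps that start from one molecule, all from a public data set, all recomputed at one level. For the class it counts which bonds change and which of them share an atom, nothing else in the molecule; no member has more than 10 non-hydrogen atoms. The reactant is one open chain, six non-hydrogen atoms long, with N8 inside it and a methyl group at each end. Reading along it: C9 carries a methyl group and a hydrogen and is double-bonded to C3; C3 carries a hydrogen and a single bond to N8; N8 has no hydrogen and is double-bonded to C7; C7 carries a hydrogen and the second methyl group. Note for later: across C3-C9 the methyl group and N8 are drawn on the same side, across C7-N8 the methyl group and C3 on opposite sides. C7-C9 forms between the two carbons that bear the methyl groups. C3-C9 drops to a single bond, C3-N8 rises to a double bond, and C7-N8 drops to a single bond. The product is a ring of four atoms, C3, N8, C7 and C9, with its one double bond between C3 and N8; the methyl groups now sit on the neighbouring ring carbons C7 and C9, each of which also bears a hydrogen, and C3 bears one hydrogen. The two barriers told here count from the minimum at the reactant end of the path; in this class one molecule passes through the saddle point; all at B3LYP-D3(BJ)/def2-SVP in the gas phase, the geometries and harmonic frequencies too. No vibration is ever at rest; what all of them keep at absolute zero is the zero-point energy, and its change enters the barrier. A correction of -0.8 kcal/mol leads from this step's barrier of 44.2 kcal/mol in electronic energy to 43.4 kcal/mol with zero-point energy. Four in five of 190 counted steps of the class show a correction from -1.7 kcal/mol to -0.4 kcal/mol, median -0.9 kcal/mol; this step's correction lies inside that range. On a further step of the class take 0.9 kcal/mol off the electronic barrier and keep a margin of 0.8 kcal/mol: that held in at least four of five counted steps. Tried on this step: 44.2 kcal/mol with 0.9 kcal/mol taken off comes to 43.3 kcal/mol; the calculation gives 43.4 kcal/mol: 0.1 kcal/mol off, inside the margin.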